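In the labelled reaction `CC(C)(C)OC(=O)[CH2:1][C:5](=O)[CH:7]=[N+:2]=[N-:6]>>CC(C)(C)OC(=O)[CH2:1][CH:7]=[C:5]=O.[N:2]#[N:6]`, C1-C7 forms, C1-C5 breaks and C7-N2 breaks. As drawn, from left to right, this step is a Wolff rearrangement. The left side is a single molecule, a tert-butyl ester that also carries a diazo ketone. C1 is a methylene carbon with two hydrogens, bonded to the ester carbonyl carbon and to the ketone carbon C5. C5 bears the ketone oxygen and is bonded to C7, which carries one hydrogen and the diazo unit. In that unit N2 has the formal positive charge and the terminal N6 the formal negative charge. The right side has two molecules: a ketene that bears the tert-butyl ester group through C1, and dinitrogen, made of N2 and N6. C1 passes from C5 to C7. N2-N6, drawn double on the left, is a triple bond in dinitrogen, whose atoms have no formal charge. C5-C7, single on the left, rises to a double bond. In the ketene, C7 carries C1 and its hydrogen, and C5 is doubly bonded to both C7 and the oxygen. Reaction energies are differences between the separate, relaxed molecules of the two sides; the comparison is of electronic energies in the gas phase; one set of geometries, optimised at B3LYP-D3(BJ)/def2-SVP, serves both levels. At M06-2X/def2-TZVP this step's reaction energy is -31.3 kcal/mol; at ωB97M-V/def2-TZVP it is -32.8 kcal/mol; the shift is -1.5 kcal/mol. Among the 110 steps counted for this class, the shift has its median at -1.4 kcal/mol; -1.6 kcal/mol to -1.2 kcal/mol holds eight of ten; this step, one of those counted, lies inside that span. Given a further step of the class, take 1.4 kcal/mol off its reaction energy at M06-2X/def2-TZVP to estimate the one at ωB97M-V/def2-TZVP, usually to within 0.2 kcal/mol, that span's farthest reach from its median; what the margin covers is the shift's spread among the counted steps, not the error of either level. Applied to this step, the rule turns -31.3 kcal/mol into -32.7 kcal/mol (less 1.4 kcal/mol), against -32.8 kcal/mol at ωB97M-V/def2-TZVP; the difference, 0.1 kcal/mol, is inside the margin.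

How often such an estimate holds was counted on some computed cases of the class; for further cases it may hold less often.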